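What the forecaster could see was the step as drawn, `C[N+:1](=[CH2:4])[N-:9]C(=O)C(F)(F)F.C[C:7]#[C:8]c1ccoc1>>C[N:1]1[CH2:4][C:7](C)=[C:8](c2ccoc2)[N:9]1C(=O)C(F)(F)F`, with its changing bonds, and what it could not see was any number from the calculation.

The step drawn here, read from left to right, is a 1,3-dipolar cycloaddition of an azomethine imine to an alkyne.

Partner A is `[CH2:4]=[N+:1](C)[N-:9]C(=O)C(F)(F)F`, which bears N1, C4 and N9, and partner B is `C[C:7]#[C:8]c1ccoc1`, which bears C7 and C8. In partner A, N1 carries a methyl group and a formal positive charge, with a double bond to the methylene carbon C4 and a single bond to N9. N9 carries the formal negative charge and the trifluoroacetyl group. In partner B, a triple bond joins C7, which bears a methyl group, to C8, which bears the furan ring. Two bonds form, C4-C7 and N9-C8, while C4-N1 drops to a single bond and C7-C8 drops to a double bond. The product holds a new five-membered ring.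

Which atoms should lead the way? The forecaster reasoned that C4 would be the electrophilic end of the dipole, with the positive N1 pulling density from it. It reasoned that the trifluoroacetyl group would spread the negative charge of N9 onto the carbonyl oxygen and leave N9 a reluctant partner. The forecaster judged that the furan ring should stabilise positive character at C8, which would make C7 the more nucleophilic alkyne carbon. It expected C7 to reach toward C4 as the leading bond, and it expected N9 to close onto C8 as the lagging one. The forecaster concluded that the N9-C8 distance should be noticeably longer than C4-C7.

What should the climb and the saddle point look like? The forecaster reasoned that a reactive dipole and an alkyne activated by its aryl group should ease the barrier, and that the acyl group on N9 and the internal triple bond should add to it. It reasoned that trading a pi bond and a dipole for two sigma bonds should pull the transition state toward the reactant side. The forecaster concluded that long forming bonds and a strongly downhill reaction should make the transition state early.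

How long are the two forming bonds at the saddle point? The calculation locates it with a single imaginary frequency of 352i cm-1 and has C4-C7 at 2.07 Å at the transition state. The forecast of 2.20 Å for C4-C7 was 0.13 Å too long, which counts as a hit. On the nitrogen side, the optimised structure has N9-C8 at 2.68 Å. The forecast of 2.50 Å for N9-C8 was 0.18 Å too short.

What do the finished bonds look like? The closed ring has C4-C7 at 1.51 Å at the product end of the path and N9-C8 at 1.43 Å.

How far has the bonding itself come? Bond orders are Wiberg bond orders in the IAO basis and charges are IAO charges, at B3LYP-D3(BJ)/def2-SVP. The new links stand at C4-C7 with a bond order of 0.38 at the transition state and N9-C8 with a bond order of 0.13. In the old skeleton, the structure has C4-N1 with a bond order of 1.40 and C7-C8 with a bond order of 2.38. C4-C7 has made 38% of its change in bond order, and N9-C8 has made 12% of its change in bond order. On average the two forming bonds stand at 25% of their change in bond order. On the look of the transition state, the blind forecast that the transition state would be early holds: this is an early transition state.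

What of the sequence of the new bonds? At the transition state, C4-C7 is further along than N9-C8, and along the path C4-C7 changes before N9-C8. The saddle point carries a synchronicity of 0.49 at the transition state. Of the stretching of the two forming bonds in the imaginary mode, C4-C7 makes up 94%. The path has a single stage.

Which way does charge pass between the partners? Partner B has given up 0.12 e of charge at the transition state, and partner A has taken up 0.12 e of charge at the transition state. Between the frontier orbitals, the gap from the HOMO of partner A to the LUMO of partner B at B3LYP-D3(BJ)/def2-SVP, 6.5 eV, is larger than the gap from the HOMO of partner B to the LUMO of partner A at B3LYP-D3(BJ)/def2-SVP, 3.7 eV.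

What does the climb cost? Unless something else is named, an energy here is an enthalpy at ωB97M-V/def2-TZVP on geometries from B3LYP-D3(BJ)/def2-SVP in the gas phase and a barrier is counted from the separated molecules. The finished step comes with a -54.0 kcal/mol reaction energy in enthalpy between the separate, relaxed molecules of the two sides at ωB97M-V/def2-TZVP//B3LYP-D3(BJ)/def2-SVP in the gas phase. Now the barrier, split between the partners.

The 14.5 kcal/mol of electronic energy to distort partner A, the 10.8 kcal/mol of electronic energy to distort partner B and the electronic interaction energy of -17.9 kcal/mol between them add up to the barrier of 7.4 kcal/mol in electronic energy above the separated molecules at B3LYP-D3(BJ)/def2-SVP in the gas phase.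

With the saddle point and the minima on both sides kept as optimised at B3LYP-D3(BJ)/def2-SVP, the barrier in enthalpy above the separated molecules in the gas phase comes to 7.8 kcal/mol at B3LYP-D3(BJ)/def2-SVP, 13.4 kcal/mol at M06-2X/6-311+G(d,p), 12.3 kcal/mol at M06-2X/6-31G(d), 11.2 kcal/mol at PBE0-D3(BJ)/def2-TZVP and 15.0 kcal/mol at ωB97M-V/def2-TZVP. The blind forecast of 16.0 kcal/mol for the barrier in enthalpy above the separated molecules at ωB97M-V/def2-TZVP//B3LYP-D3(BJ)/def2-SVP in the gas phase was 1.0 kcal/mol too high, which counts as a hit.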